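The question is how high the barrier lies, and what the transition state looks like, in the step `[CH2:6]=[O+:9][O-:2].O=C/[CH:4]=[CH:3]/c1ccco1>>O=C[C@H:4]1[O:2][O:9][CH2:6][C@@H:3]1c1ccco1`.

The forecaster saw only the structures, the bonds that change, the level, the medium and what was asked. No number of the calculation lay before it. The step drawn here, read from left to right, is a 1,3-dipolar cycloaddition of a carbonyl oxide to an alkene. In this step, partner A is `[CH2:6]=[O+:9][O-:2]`, which bears O2, C6 and O9, and partner B is `O=C/[CH:4]=[CH:3]/c1ccco1`, which bears C3 and C4. Partner A carries formal charges: O9 is positive and O2 is negative, and C6 is the methylene end. Partner B has the double bond C3-C4, with a furan ring on C3 and a formyl group on C4. Two bonds form, C6-C3 and O2-C4, while C6-O9 and C3-C4 each drop to a single bond. The product as drawn holds a five-membered ring.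

The forecaster reasoned that partner A is a very reactive dipole with a small orbital gap to the alkene, so that the barrier should be low. The forecaster judged that joining C6 to the furyl-bearing C3 and O2 to C4 beside the aldehyde would pair the nucleophilic terminal oxygen poorly with the most electrophilic alkene carbon. That mismatch should lift the barrier above that of a simple alkene.

For the lengths, the forecaster reasoned that the furyl group would stabilise cationic character at C3 and that the aldehyde would stabilise negative character at C4. The forecaster concluded that these two pulls would largely cancel. The forecaster expected O2-C4 to be slightly shorter than C6-C3, since it thought carbon-oxygen bonds inherently shorter and the terminal oxygen the more reactive end. A low barrier and a strongly exothermic ring closure should place the transition state early, with both forming bonds still long.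

Energies are given in electronic energy at ωB97M-V/def2-TZVP//B3LYP-D3(BJ)/def2-SVP in the gas phase, unless something else is named, and a barrier is counted from the separated molecules. The computed climb to the saddle point is a barrier of 2.8 kcal/mol in electronic energy above the complex of the two partners at ωB97M-V/def2-TZVP//B3LYP-D3(BJ)/def2-SVP in the gas phase. The same saddle point carries a barrier of -3.9 kcal/mol in electronic energy above the separated molecules at ωB97M-V/def2-TZVP//B3LYP-D3(BJ)/def2-SVP in the gas phase. The blind forecast of 8.0 kcal/mol for the barrier in electronic energy above the separated molecules at ωB97M-V/def2-TZVP//B3LYP-D3(BJ)/def2-SVP in the gas phase came out 11.9 kcal/mol too high. Counted from the separated molecules this barrier is negative: the two first bind to a complex 6.7 kcal/mol below them, and the saddle point still lies below where they started.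

For the whole step the calculation has a reaction energy of -63.6 kcal/mol in electronic energy between the separate, relaxed molecules of the two sides at ωB97M-V/def2-TZVP//B3LYP-D3(BJ)/def2-SVP in the gas phase. Turning to what the saddle point costs each partner, the electronic distortion energy of partner A at B3LYP-D3(BJ)/def2-SVP in the gas phase, 4.8 kcal/mol, and that of partner B, 5.0 kcal/mol, are about the same. Beside this cost stands an electronic interaction energy of -17.1 kcal/mol between the two distorted partners at the transition state at B3LYP-D3(BJ)/def2-SVP in the gas phase.

Next come the forming bonds themselves, at the saddle point of exo shape, with the aldehyde's carbonyl group s-cis to the C3-C4 double bond. The optimised structure has a C6-C3 distance of 2.27 Å at the transition state. The forecast of 2.30 Å for C6-C3 came out 0.03 Å too long, which counts as a hit. The second forming bond appears with an O2-C4 distance of 2.31 Å. The forecast of 2.15 Å for O2-C4 came out 0.16 Å too short. The path ends with a C6-C3 distance of 1.53 Å at the product end of the path and an O2-C4 distance of 1.42 Å.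

What remains is the look of the transition state. The bond orders are of Wiberg's kind, in the IAO basis, at B3LYP-D3(BJ)/def2-SVP. The saddle point has a C6-C3 bond order of 0.27 at the transition state and an O2-C4 bond order of 0.22. Beside them stand a C6-O9 bond order of 1.38 and a C3-C4 bond order of 1.49. Along the path the bonds change in one stage. C6-C3 has covered 24% of the way to its product bond order at the transition state, and O2-C4 has covered 19% of the way to its product bond order. On average the two forming bonds stand at 22% of their change in bond order. The blind forecast that the transition state would be early holds: this is an early transition state.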